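Start with what the drawings alone can vouch for. Both reactants are six-membered lactones with a chlorine and one further group on the ring double bond. The methoxy member is `CO[C:1]1=[C:6](Cl)[CH2:4][O:7][C:5](=O)[CH2:2]1` and the 2-pyridyl member is `O=[C:5]1[CH2:2][C:1](c2ccccn2)=[C:6](Cl)[CH2:4][O:7]1`. Read round the ring, C1 carries the varied group, C6 the chlorine, C4 is a methylene, O7 the ring oxygen, C5 the carbonyl carbon and C2 a second methylene. For the methoxy member the reaction is `CO[C:1]1=[C:6](Cl)[CH2:4][O:7][C:5](=O)[CH2:2]1>>CO[C:1]([C:6](Cl)=[CH2:4])=[CH2:2].O=[C:5]=[O:7]`. C2-C5 and C4-O7 break, C5-O7 rises to a double bond, and carbon dioxide leaves. In what remains, C2-C1 and C6-C4 rise to double bonds while C1-C6 drops to a single bond. The group that changes stands on C1. C1 keeps all its neighbours, and it is bonded to C2, which gives up C2-C5.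

What might such a change do? The forecaster pictured the ring splitting with allyl cation character on C1, C6 and C4. It reasoned that any group on C1 able to push electron density into that cation would lower the barrier. The forecaster judged methoxy a strong donor placed directly on C1. It thought a 2-pyridyl ring a net acceptor that would stabilise the cation less. It expected the methoxy member to have the lower barrier, and it guessed a figure for the gap.

Unless something else is named, an energy here is an electronic energy at ωB97M-V/def2-TZVP on geometries from B3LYP-D3(BJ)/def2-SVP in the gas phase, and a barrier is counted from the reactant at its lowest located minimum. The blind forecast that the methoxy member would have the lower barrier holds: the barrier in electronic energy above the reactant at its lowest located minimum at ωB97M-V/def2-TZVP//B3LYP-D3(BJ)/def2-SVP in the gas phase for the methoxy member, 35.8 kcal/mol, is lower than that for the 2-pyridyl member, 47.7 kcal/mol. Now the size of the gap. The blind forecast of 3.0 kcal/mol for the gap by which the methoxy member would lie below the other, both barriers taken in electronic energy above the reactant at its lowest located minimum at ωB97M-V/def2-TZVP//B3LYP-D3(BJ)/def2-SVP in the gas phase, came out 8.9 kcal/mol too small. What, then, does the swap on C1 amount to from member to member? The barrier in electronic energy above the reactant at its lowest located minimum at ωB97M-V/def2-TZVP//B3LYP-D3(BJ)/def2-SVP in the gas phase of the 2-pyridyl member lies 11.9 kcal/mol above that of the methoxy member.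

What has to be known now is how each transition state is built. The bond orders are of Wiberg's kind, in the IAO basis and the charges are IAO charges, at B3LYP-D3(BJ)/def2-SVP. The changed group stands next to C2, and the bond to inspect is C2-C5. For that bond the calculation finds that C2-C5 at the transition state of the 2-pyridyl member, 1.73 Å, is longer than that bond at the transition state of the methoxy member, 1.68 Å. What of C4-O7, the other bond that breaks? In the optimised structures, the methoxy member has C4-O7 measuring 2.19 Å at the transition state of the methoxy member, and the 2-pyridyl member has C4-O7 measuring 2.22 Å at the transition state of the 2-pyridyl member. How evenly do the two bonds break in each member? C4-O7 is further along than C2-C5 at the transition state of the methoxy member, and at the transition state of the 2-pyridyl member, C4-O7 is further along than C2-C5. Where along the path do the two saddle points stand? The transition state is central in both members. And where does the step end once carbon dioxide has left? The reaction energy in electronic energy between the separate, relaxed molecules of the two sides at ωB97M-V/def2-TZVP//B3LYP-D3(BJ)/def2-SVP in the gas phase for the 2-pyridyl member, 2.6 kcal/mol, is higher than that for the methoxy member, -3.0 kcal/mol.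

What remains is the charge on the reacting atoms, atom by atom. The two members are about the same in the charge on C4 and the charge on C5, all at the transition state. That leaves O7 and C2 to check. The charge on O7 at the transition state of the methoxy member, -0.46 e, is more negative than that at the transition state of the 2-pyridyl member, -0.43 e. On C2, next to the changed group, the same comparison is needed. The charge on C2 at the transition state of the methoxy member, -0.35 e, is more negative than that at the transition state of the 2-pyridyl member, -0.31 e. Does the charge on C2 at the transition state go along with the barrier in this pair? In this pair the lower barrier in electronic energy above the reactant at its lowest located minimum at ωB97M-V/def2-TZVP//B3LYP-D3(BJ)/def2-SVP in the gas phase goes with the more negative charge on C2 at the transition state.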